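In `COC(=O)[C@@]1(CO)C[C@@H:7]2[C:3](=O)[O:5][C@H:8]1[CH:6]=[CH:9]2>>O=[C:3]=[O:5].COC(=O)[C@@]1(CO)C[CH:7]=[CH:9][CH:6]=[CH:8]1` a methyl ester and a hydroxymethyl group share the quaternary carbon next to C8, and a methylene group stands next to C7. The step drawn here, read from left to right, is a retro-Diels-Alder loss of carbon dioxide from the bicyclic adduct of a 2-pyrone and an alkene. The reactant is a bicycle whose two bridgehead carbons, C7 and C8, each carry one hydrogen. Three bridges of two atoms join them. The lactone bridge runs through C3, the carbonyl carbon, and O5, the ring oxygen. The alkene bridge runs through C6 and C9, each with one hydrogen. The saturated bridge runs through the methylene carbon and the quaternary carbon. C7 is bonded to C3, C9 and the methylene carbon; C8 is bonded to O5, C6 and the quaternary carbon. The whole lactone bridge is what leaves. C7-C3 breaks, and C8-O5 breaks. C3 keeps its carbonyl oxygen, and O5-C3 rises to a double bond, which gives carbon dioxide, `O=C=O`. On the carbon side, C7-C9 rises to a double bond, C6-C8 rises to a double bond, and C9-C6 drops to a single bond. The new molecule beside carbon dioxide is `COC(=O)[C@]1(CO)[CH:8]=[CH:6][CH:9]=[CH:7]C1`, a six-membered ring of carbon with two double bonds. C7 and C8, stereocentres in the reactant, are now alkene carbons with one hydrogen each. The two barriers told here count from the reactant at its lowest located minimum; in this class one molecule passes through the saddle point; all at B3LYP-D3(BJ)/def2-SVP, geometries and harmonic frequencies too, as an ideal gas at 298.15 K and 1 atm. Zero-point energy, thermal enthalpy and entropy all change on the way up; the first two changes, and minus the temperature times the third, make the electronic barrier a free energy of activation. A correction of -2.7 kcal/mol leads from this step's barrier of 31.0 kcal/mol in electronic energy to 28.3 kcal/mol in free energy. Taken alone the entropy term amounts to -0.6 kcal/mol; with one molecule, translation is kept and rotation nearly so, and what changes is vibration. 244 of this class's steps give a median correction of -3.0 kcal/mol; their middle four fifths span -3.5 kcal/mol to -2.6 kcal/mol; the step told here lies inside that range. For a further step of the class: its electronic barrier less 3.0 kcal/mol, margin 0.5 kcal/mol: enough in at least four of five counted steps. The rule's answer for this step is 28.0 kcal/mol, the calculated barrier 28.3 kcal/mol; they part by 0.3 kcal/mol: inside the margin. B3LYP-D3(BJ)/def2-SVP puts this step's electronic barrier too low: on the same geometries ωB97M-V/def2-TZVP gives 39.2 kcal/mol.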